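In `C[CH:1]=[O:8]` the carbonyl carbon C1 bears a methyl group and a hydrogen and is double-bonded to O8. In `O[C:7]#[CH:3]` the triple bond joins C7, which bears a hydroxyl group, to C3, which bears only a hydrogen.

Which bonds must change to reach `C[C@@H:1]1[O:8][C:7](O)=[CH:3]1`? The product is a ring in which C1 is joined to C3 and O8 to C7. C1-C3 forms and O8-C7 forms. C1-O8 drops to a single bond, and the triple bond of the alkyne, C7-C3, is drawn as a double bond in the product. The methyl group stays on C1 and the hydroxyl group stays on C7.

What does the saddle point look like? The reacting atoms C1, O8, C7 and C3 form a ring of four atoms there. This structure and the minima on both sides of it were optimised at B3LYP-D3(BJ)/def2-SVP; each further level is a single point on those structures.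

How high is the barrier, and how does the number depend on the level that is named with it? A convention comes before any energy: what follows is electronic energy at B3LYP-D3(BJ)/def2-SVP in the gas phase wherever nothing else is named, with each barrier counted from the separated molecules.

What does the step to the M06-2X level do? In electronic energy in the gas phase, the change from B3LYP-D3(BJ)/def2-SVP to M06-2X/def2-TZVP//B3LYP-D3(BJ)/def2-SVP raises the barrier, counted from the separated molecules, by 2.7 kcal/mol.

And the step to the ωB97M-V level? In electronic energy in the gas phase, the change from B3LYP-D3(BJ)/def2-SVP to ωB97M-V/def2-TZVP//B3LYP-D3(BJ)/def2-SVP moves the barrier, counted from the separated molecules, by 0.4 kcal/mol, which counts as about the same.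

With the shifts told, what are the barriers themselves, in the same order of levels? For this saddle point the computed values stand side by side: keeping the structures of the saddle point and of the minima on both sides as B3LYP-D3(BJ)/def2-SVP gave them, the barrier in electronic energy above the separated molecules in the gas phase is 40.0 kcal/mol at B3LYP-D3(BJ)/def2-SVP, 42.7 kcal/mol at M06-2X/def2-TZVP and 40.3 kcal/mol at ωB97M-V/def2-TZVP.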